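On seeing the two structures, the forecaster thought of an oxygen sliding along a three-carbon unit. The reactant `[H]/N=[C:3]1\[O:7]C[CH:1]=[CH:4]1` is a five-membered ring in which O7 is bonded to C3, the carbon that also carries the exocyclic imine nitrogen. The product `N=[C:3]=[CH:4][C@H:1]1C[O:7]1` is a three-membered ring in which the same oxygen sits on C1. As drawn, C3-O7 breaks and C1-O7 forms. In the drawn structures C4-C1 drops to a single bond and C3-C4 rises to a double bond, so C3 ends with two cumulated double bonds, one to nitrogen and one to C4. The four atoms C3, C4, C1 and O7 make up the ring of reacting atoms at the saddle point.

The forecaster reasoned that both features of the product would be costly. It thought that the small oxygen ring should be dear to build, and it thought that the cumulated unit would have given up the conjugation of the ring oxygen with the imine. The forecaster judged the reactant to be a comfortable, conjugated ring by contrast. The step was therefore expected to cost a good deal of energy, and the transition state was expected to be late and to look like the product. For the barrier, the forecaster argued that a firm carbon-oxygen bond would have to be cut while only a weak new bond was being made. It reasoned further that a migration of this kind should have no easy route open to it, and it expected a value above that of common ring openings. For the geometry, the forecaster pictured the oxygen bridging C3 and C1. The new bond was expected to be the shorter of the two contacts and the old bond to be stretched beyond it.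

The discussion now turns to the optimised structures, beginning with geometry. Along the whole transformation, the path runs in one stage. The old bond starts as C3-O7 measuring 1.38 Å at the reactant end of the path, and the new one ends as C1-O7 measuring 1.42 Å at the product end of the path. At the saddle point the calculation locates C1-O7 measuring 2.04 Å at the transition state. For this contact, the forecast of 1.90 Å for C1-O7 came out 0.14 Å too short, which counts as a hit. The departing contact appears as C3-O7 measuring 2.28 Å. The forecast of 2.05 Å for C3-O7 came out 0.23 Å too short. Set side by side, C3-O7 at the transition state, 2.28 Å, is longer than C1-O7, 2.04 Å.

How far has each bond come in electronic terms? A convention is needed here: by bond order is meant the Wiberg bond order in the IAO basis, by charge the IAO charge, at B3LYP-D3(BJ)/def2-SVP. The two oxygen contacts are C1-O7 with a bond order of 0.36 at the transition state and C3-O7 with a bond order of 0.25. The carbon frame between them has C4-C1 with a bond order of 1.42 and C3-C4 with a bond order of 1.37. Expressed as progress, C1-O7 has covered 36% of the way to its product bond order, while C3-O7 has covered 77% of the way to its product bond order. In the computed structure, at the transition state, C3-O7 is further along than C1-O7. The migrating oxygen carries a charge of -0.35 e on O7 at the reactant end of the path and a charge of -0.58 e on O7 at the transition state. The receiving carbon bears a charge of -0.14 e on C1 at the reactant end of the path and a charge of 0.04 e on C1 at the transition state. For the carbon being left, the analysis assigns a charge of 0.33 e on C3 at the reactant end of the path and a charge of 0.34 e on C3 at the transition state. Averaged over the oxygen contacts, the two forming and breaking bonds have made 56% of their change in bond order on average. Regarding the place of the saddle point along the path, the blind forecast that the transition state would be late does not hold: this is a central transition state.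

What remains is the energy. As to conventions, what follows is electronic energy at ωB97M-V/def2-TZVP on geometries from B3LYP-D3(BJ)/def2-SVP in the gas phase wherever nothing else is named, with each barrier counted from the minimum at the reactant end of the path. The two minima are separated by a reaction energy of 44.3 kcal/mol in electronic energy between the minima at the two ends of the path at ωB97M-V/def2-TZVP//B3LYP-D3(BJ)/def2-SVP in the gas phase. What this shows is limited to the gas-phase electronic surface on one set of geometries. The dependence on the functional can be stated within those limits: with the saddle point and the minima on both sides kept as optimised at B3LYP-D3(BJ)/def2-SVP, the barrier in electronic energy above the minimum at the reactant end of the path in the gas phase comes to 82.0 kcal/mol at B3LYP-D3(BJ)/def2-SVP, 88.5 kcal/mol at M06-2X/def2-TZVP and 85.4 kcal/mol at ωB97M-V/def2-TZVP. On the height of this saddle point, the blind forecast of 52.0 kcal/mol for the barrier in electronic energy above the minimum at the reactant end of the path at ωB97M-V/def2-TZVP//B3LYP-D3(BJ)/def2-SVP in the gas phase came out 33.4 kcal/mol too low.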